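`COC(=O)c1ccc([CH2:6][CH2:9][Se@:2](C)=[O:8])cc1`

How do H6-O8, H6-C6 and C9-Se2 change in `COC(=O)c1ccc([CH2:6][CH2:9][Se@:2](C)=[O:8])cc1>>COC(=O)c1ccc([CH:6]=[CH2:9])cc1.C[Se:2][OH:8]`?

The step drawn here, read from left to right, is a selenoxide syn elimination.

One bond has to be made: H6-O8 forms. Two have to be broken: H6-C6 breaks, and C9-Se2 breaks. H6 passes from C6 to O8. C6-C9, drawn single in the reactant, rises to a double bond in the alkene product.

Now the reactant, starting from its benzene ring. Two substituents stand on opposite ring carbons: a methyl ester group on one and a two-carbon chain on the other. C6 is the chain carbon joined to the ring, and besides C9 it carries H6 and one further hydrogen. C9 is a methylene group that links C6 to Se2. Se2 carries a methyl group and O8, with a double bond drawn to O8, and the drawing gives Se2 a defined configuration. O8 has no partner but Se2. C9 stands between the carbon that gives up H6 and the selenium that bears O8, so the atom losing the hydrogen and the atom receiving it belong to one molecule.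

Two molecules stand on the right. One is the alkene, in which C6 and C9 make up a vinyl group, C6 on the ring and C9 as its terminal methylene. In the other, Se2 carries the methyl group and a single bond to O8, and O8 carries the former H6.

The zero of every barrier is the reactant at its lowest located minimum; the geometries are those optimised in the gas phase, and a solvent model enters by single-point energies on them; every barrier here is an electronic energy at B3LYP-D3(BJ)/def2-SVP. From the gas phase to a conductor-like polarizable continuum model of acetonitrile this step's barrier goes from 17.7 kcal/mol to 18.6 kcal/mol, a shift of +0.9 kcal/mol with the change of medium. Among the steps counted for the class, 134 in all, the median shift of the barrier is +2.1 kcal/mol; eight of ten lie between +0.8 kcal/mol and +3.0 kcal/mol; this step is one of the counted; it lies within that span. As for a further step of this class, the estimate of the barrier in the conductor-like model of acetonitrile is the value in the gas phase plus 2.1 kcal/mol; the margin that goes with the estimate is 1.3 kcal/mol, the span's greatest distance from the median; the margin tells how well the one medium's barrier can stand in for the other's, nothing on the continuum model's accuracy; more than half of the median shift is margin here (1.3 kcal/mol of 2.1 kcal/mol): the direction carries to a further step, the size much less so. With this step's own numbers the rule reads 17.7 kcal/mol plus 2.1 kcal/mol, or 19.8 kcal/mol; in the conductor-like model of acetonitrile the calculation finds 18.6 kcal/mol; the two lie 1.2 kcal/mol apart, inside the margin; the barrier in the gas phase, left as it is, lies 0.9 kcal/mol from the value computed in the conductor-like model of acetonitrile: nearer than the rule's estimate.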